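I start with the ring in which the bonds change, and I write the step down: `C1CC1[N+:9](=[CH2:5])[O-:8].FC(F)(F)OC[C:1]#[CH:3]>>FC(F)(F)OC[C:1]1=[CH:3][O:8][N:9](C2CC2)[CH2:5]1`. At the saddle point the reacting atoms form a ring of five atoms: C1, C3, O8, N9 and C5. The step drawn here, read from left to right, is a 1,3-dipolar cycloaddition of a nitrone to an alkyne.

I read the left side now. In `[CH2:5]=[N+:9]([O-:8])C1CC1`, N9 carries O8, the methylene end C5 and a cyclopropyl group. In `[CH:3]#[C:1]COC(F)(F)F`, C3 is the end of the triple bond, and C1 carries the chain with the trifluoromethyl group. Two bonds form: C5-C1 and O8-C3. C5-N9 drops to a single bond. C1-C3 is a triple bond on the left and a double bond on the right.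

The saddle point and the minima on both sides were optimised at B3LYP-D3(BJ)/def2-SVP. Every other level is a single point on those geometries. So I have two questions. How high is the barrier at each level? How far does each one stand from the value at the level of the geometry?

The setting, unless another is named: electronic energy, B3LYP-D3(BJ)/def2-SVP, the gas phase, with a barrier measured from the separated molecules. I begin there, with a 7.5 kcal/mol barrier at B3LYP-D3(BJ)/def2-SVP in the gas phase, in electronic energy, above the separated molecules. Keeping to the same functional family, I write down a 13.3 kcal/mol barrier at B3LYP/6-31G(d)//B3LYP-D3(BJ)/def2-SVP in the gas phase, in electronic energy, above the separated molecules. Next comes a 6.1 kcal/mol barrier at PBE0-D3(BJ)/def2-SVP//B3LYP-D3(BJ)/def2-SVP in the gas phase, in electronic energy, above the separated molecules. Another basis set brings a 9.7 kcal/mol barrier at PBE0-D3(BJ)/def2-TZVP//B3LYP-D3(BJ)/def2-SVP in the gas phase, in electronic energy, above the separated molecules. A further functional gives a 10.0 kcal/mol barrier at ωB97X-D/def2-SVP//B3LYP-D3(BJ)/def2-SVP in the gas phase, in electronic energy, above the separated molecules. The last level has an 11.8 kcal/mol barrier at M06-2X/6-311+G(d,p)//B3LYP-D3(BJ)/def2-SVP in the gas phase, in electronic energy, above the separated molecules.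

Now the other end of the step, the product `FC(F)(F)OCC1=CON(C2CC2)C1`. What does each level give for the whole reaction? I begin again at the level of the geometry, with a reaction energy of -53.8 kcal/mol at B3LYP-D3(BJ)/def2-SVP in the gas phase, in electronic energy, between the separate, relaxed molecules of the two sides. Then I note a reaction energy of -49.9 kcal/mol at B3LYP/6-31G(d)//B3LYP-D3(BJ)/def2-SVP in the gas phase, in electronic energy, between the separate, relaxed molecules of the two sides. Next comes a reaction energy of -61.2 kcal/mol at PBE0-D3(BJ)/def2-SVP//B3LYP-D3(BJ)/def2-SVP in the gas phase, in electronic energy, between the separate, relaxed molecules of the two sides. Another basis set brings a reaction energy of -55.7 kcal/mol at PBE0-D3(BJ)/def2-TZVP//B3LYP-D3(BJ)/def2-SVP in the gas phase, in electronic energy, between the separate, relaxed molecules of the two sides. A further functional gives a reaction energy of -59.1 kcal/mol at ωB97X-D/def2-SVP//B3LYP-D3(BJ)/def2-SVP in the gas phase, in electronic energy, between the separate, relaxed molecules of the two sides. The last level has a reaction energy of -52.8 kcal/mol at M06-2X/6-311+G(d,p)//B3LYP-D3(BJ)/def2-SVP in the gas phase, in electronic energy, between the separate, relaxed molecules of the two sides.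

That leaves the second question, and I take the barriers in the same order. To begin, going from B3LYP-D3(BJ)/def2-SVP to B3LYP/6-31G(d)//B3LYP-D3(BJ)/def2-SVP, in electronic energy in the gas phase, raises the barrier, counted from the separated molecules, by 5.8 kcal/mol. Then, going from B3LYP-D3(BJ)/def2-SVP to PBE0-D3(BJ)/def2-SVP//B3LYP-D3(BJ)/def2-SVP, in electronic energy in the gas phase, lowers the barrier, counted from the separated molecules, by 1.4 kcal/mol. With the other basis set, going from B3LYP-D3(BJ)/def2-SVP to PBE0-D3(BJ)/def2-TZVP//B3LYP-D3(BJ)/def2-SVP, in electronic energy in the gas phase, raises the barrier, counted from the separated molecules, by 2.2 kcal/mol. For the further functional, going from B3LYP-D3(BJ)/def2-SVP to ωB97X-D/def2-SVP//B3LYP-D3(BJ)/def2-SVP, in electronic energy in the gas phase, raises the barrier, counted from the separated molecules, by 2.5 kcal/mol. And for the last level, going from B3LYP-D3(BJ)/def2-SVP to M06-2X/6-311+G(d,p)//B3LYP-D3(BJ)/def2-SVP, in electronic energy in the gas phase, raises the barrier, counted from the separated molecules, by 4.3 kcal/mol.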